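Which groups sit on the atoms that react? The step as drawn is `C/[N:3]=[N+:7](\C)[N-:5]C(=O)C(F)(F)F.C/[CH:9]=[CH:8]/[N+](=O)[O-]>>C[N:3]1[N:7](C)[N:5](C(=O)C(F)(F)F)[C@@H:8]([N+](=O)[O-])[C@@H:9]1C`. The step drawn here, read from left to right, is a 1,3-dipolar cycloaddition of an azimine to an alkene.

What is the azimine `C/[N:3]=[N+:7](\C)[N-:5]C(=O)C(F)(F)F`? It is an open chain of three nitrogens, N3, N7 and N5, with N7 in the middle. N3 bears a methyl group and is joined to N7 by a double bond. N7 bears a methyl group of its own and the formal positive charge. N5, the other end of the chain, bears the formal negative charge and a trifluoroacetyl group, bonded through its carbonyl carbon.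

What is the alkene `C/[CH:9]=[CH:8]/[N+](=O)[O-]`? Its double bond joins C9 and C8, each of which carries one hydrogen. C9 also bears a methyl group, and C8 bears a nitro group.

Which bonds change? Each end of the nitrogen chain meets one alkene carbon: N3 meets the methyl-bearing C9, and N5 meets the nitro-bearing C8. N3-C9 forms and N5-C8 forms in the same step. N3-N7 drops to a single bond, and C9-C8 drops to a single bond. The transition state of this step has the exo shape.

What is new in the product? The molecule `C[C@H:9]1[C@H:8]([N+](=O)[O-])[N:5](C(=O)C(F)(F)F)[N:7](C)[N:3]1C` contains a five-membered ring of three nitrogens and two carbons. The ring nitrogens carry no formal charge as drawn; N3 and N7 each keep a methyl group, and N5 keeps the trifluoroacetyl group. C8 holds the nitro group and C9 the methyl group, each beside its hydrogen.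

Both barriers are electronic energies in the gas phase, counted from the separated molecules, on geometries from B3LYP-D3(BJ)/def2-SVP. From M06-2X/def2-TZVP to ωB97M-V/def2-TZVP this step's barrier goes from 19.0 kcal/mol to 18.2 kcal/mol: by -0.8 kcal/mol. The class's own record, 162 steps computed alike: a median move of -0.6 kcal/mol, eight of ten from -1.4 kcal/mol to +0.2 kcal/mol: this step lies inside that span. Add the class's median to a barrier at M06-2X/def2-TZVP: in eight of ten or more of these steps the sum lay within 0.8 kcal/mol of the barrier at ωB97M-V/def2-TZVP; on a next step of the class allow for as much. This step's own sum, 18.4 kcal/mol, misses its barrier at ωB97M-V/def2-TZVP by 0.2 kcal/mol: within the allowance; taken as it is, the barrier at M06-2X/def2-TZVP misses that at ωB97M-V/def2-TZVP by 0.8 kcal/mol; this step is one of the 162 steps counted.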